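In `C[N+:5](=[CH2:3])[CH2-:8].C[C:1]#[C:2]CC#N>>C[N:5]1[CH2:3][C:1](C)=[C:2](CC#N)[CH2:8]1` two bonds have to be made, C3-C1 and C8-C2, and no bond has to be broken outright. C3-N5 drops to a single bond, and C1-C2 drops to a double bond. The step drawn here, read from left to right, is a 1,3-dipolar cycloaddition of an azomethine ylide to an alkyne.

In the azomethine ylide `C[N+:5](=[CH2:3])[CH2-:8]`, N5 carries a methyl group and the formal positive charge, C3 is a methylene end double-bonded to N5, and C8 is a methylene end with the formal negative charge. The alkyne `C[C:1]#[C:2]CC#N` has its triple bond between C1, which bears a methyl group, and C2, which bears a cyanomethyl group. Each methylene end of the ylide ends up on one alkyne carbon: C3 on C1 and C8 on C2. The two ends of the alkyne differ, so C3-C1 and C8-C2 are two distinct bonds. The product `CC1=C(CC#N)CN(C)C1` holds a five-membered ring with one nitrogen and four carbons, and its double bond joins the carbons that bear the methyl and cyanomethyl groups. The nitrogen keeps its methyl group, the product carries no formal charge, and the cyano group stands outside the ring, untouched in the drawing.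

The setting, unless another is named: electronic energy, B3LYP-D3(BJ)/def2-SVP, the gas phase, with a barrier measured from the complex of the two partners. Bond orders are Wiberg bond orders in the IAO basis. The atoms to look at along the path are C3 and C8, with C1 and C2 as their new neighbours. 1% of the way along the stretch of the path in which the bonds change, the electronic energy at B3LYP-D3(BJ)/def2-SVP in the gas phase lies 2.2 kcal/mol above the complex of the two partners; C3-C1 measures 2.85 Å (bond order 0.06), C8-C2 measures 2.83 Å (0.06).

How high is the transition state on this path? The calculation gives a barrier that comes to 4.3 kcal/mol in electronic energy above the complex of the two partners at B3LYP-D3(BJ)/def2-SVP in the gas phase. Beside it stands a barrier that comes to 5.4 kcal/mol in electronic energy above the complex of the two partners at ωB97M-V/def2-TZVP//B3LYP-D3(BJ)/def2-SVP in the gas phase. Where does the transition state lie? 26% of the stretch of the path in which the bonds change lies before the transition state. How far have the two forming bonds come by then? The two forming bonds have made 18% of their change in bond order at the transition state, on average: by that measure (under 40% early, over 60% late) it is early; where it lies on the way, in per cent of the stretch, is another measure. Which of the two new bonds has come further there? At the transition state, C8-C2 and C3-C1 are about equally far along.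

And along the whole path, do C3-C1 and C8-C2 change one after the other or side by side? Along the path C8-C2 and C3-C1 change together. The path runs in one stage.

C3 and C8 are again the atoms to look at. 73% of the way along the stretch of the path in which the bonds change, the electronic energy at B3LYP-D3(BJ)/def2-SVP in the gas phase lies 28.9 kcal/mol below the complex of the two partners; C3-C1 measures 1.92 Å (bond order 0.78), C8-C2 measures 1.89 Å (0.79). The path goes on beyond the point at 73% of that stretch: the energy there is still 49.4 kcal/mol above the minimum at the product end of the path. The step has a -78.3 kcal/mol reaction energy in electronic energy between the minima at the two ends of the path at B3LYP-D3(BJ)/def2-SVP in the gas phase.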